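`C[CH:8]([OH:6])[CH:7](O)[O:5]O`

Student: In which ring of atoms do the bonds of this step change, and how should I read its barrier?

Tutor: Let us take it patiently, beginning with the ring of four reacting atoms at the saddle point, C7, O6, C8 and O5, in this step: `C[CH:8]([OH:6])[CH:7](O)[O:5]O>>C[CH:8]([O:5]O)[CH:7](O)[OH:6]`. What changes in this step is this: two carbon-oxygen bonds form and two carbon-oxygen bonds break; the class of this step holds steps that start from one molecule, taken from two public data sets and computed anew, that share one pattern of such changes with it. In the steps of one class the same bonds change and the same ones share an atom; the members have at most 9 non-hydrogen atoms.

Now look at the reactant atom by atom. It is a neutral chain of three carbon atoms: a methyl group, then C8, then C7. C8 carries the methyl group, one hydrogen and a hydroxyl group whose oxygen is O6. C7 is bonded to C8 and carries one hydrogen, a second hydroxyl group and a hydroperoxy group, attached through O5. The outer oxygen of that group ends in a hydrogen.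

Two bonds are lost: C7-O5 breaks and C8-O6 breaks. Two bonds are new: C7-O6 forms and C8-O5 forms. The product is an isomer of the reactant. In it, C7 bears two hydroxyl groups, one of them through O6, and C8 bears the hydroperoxy group through O5.

In this class one molecule passes through the saddle point; its barriers here are measured from the minimum at the reactant end of the path, at B3LYP-D3(BJ)/def2-SVP, gas phase, on that level's own geometries and harmonic frequencies. Zero-point energy is what a molecule's vibrations keep at absolute zero; a barrier takes in its change from starting point to saddle point. This step has an electronic barrier of 72.9 kcal/mol; with zero-point energy it stands at 69.5 kcal/mol: a correction of -3.4 kcal/mol. 127 steps counted for the class: a median correction of -3.4 kcal/mol, four in five between -4.2 kcal/mol and -2.8 kcal/mol; this step's correction lies inside that range. With 3.4 kcal/mol taken off, the electronic barrier met the barrier with zero-point energy within 0.8 kcal/mol in at least four of five counted steps; the same serves for a further step of the class. Here: 69.5 kcal/mol with the median correction, 69.5 kcal/mol by the calculation: 0.0 kcal/mol apart, inside the margin.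

How often such an estimate holds was counted on some computed cases of the class; for further cases it may hold less often.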